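The step is drawn as `Fc1ccccc1/[C:6]([CH:7]=[CH2:9])=[CH:8]/[CH:11]=[CH:4]\[CH3:2]>>Fc1ccccc1[C:6](=[CH:7]/[CH3:9])/[CH:8]=[CH:11]\[CH:4]=[CH2:2]`. The two carbons that exchange the hydrogen lie at the ends of an open carbon chain. C2 is a methyl carbon on C4 and carries H2, and it bears no other group. C9 is the methylene end of a vinyl group on C6, with C7 between them. C6 also bears a phenyl ring whose fluorine stands on the ring carbon next to the point of attachment. H2-C2 breaks and H2-C9 forms. Along the chain, C2-C4, C11-C8 and C6-C7 each rise to a double bond, and C4-C11, C8-C6 and C7-C9 each drop to a single bond.

As drawn, from left to right, this step is a [1,7]-sigmatropic hydrogen shift.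

The saddle point and the minima on both sides were optimised at B3LYP-D3(BJ)/def2-SVP in the gas phase, and every other level discussed here is a single point on those geometries. How high does the barrier stand at each of these levels, and how far do the numbers differ from one level to another? What separates the two sides in energy?

What follows is electronic energy at B3LYP-D3(BJ)/def2-SVP in the gas phase wherever nothing else is named, with each barrier counted from the reactant at its lowest located minimum. For the passage of H2 from C2 to C9, the geometry's own level yields a barrier of 22.0 kcal/mol in electronic energy above the reactant at its lowest located minimum at B3LYP-D3(BJ)/def2-SVP in the gas phase. On the same structures, a single point with a second basis set returns a barrier of 22.9 kcal/mol in electronic energy above the reactant at its lowest located minimum at B3LYP-D3(BJ)/6-31G(d)//B3LYP-D3(BJ)/def2-SVP in the gas phase. The next single point on this basis set returns a barrier of 25.0 kcal/mol in electronic energy above the reactant at its lowest located minimum at B3LYP/6-31G(d)//B3LYP-D3(BJ)/def2-SVP in the gas phase. Back on the geometry's own basis set, a further single point supplies a barrier of 20.4 kcal/mol in electronic energy above the reactant at its lowest located minimum at PBE0-D3(BJ)/def2-SVP//B3LYP-D3(BJ)/def2-SVP in the gas phase. A third basis set serves the last two single points, with a barrier of 25.7 kcal/mol in electronic energy above the reactant at its lowest located minimum at M06-2X/6-311+G(d,p)//B3LYP-D3(BJ)/def2-SVP in the gas phase and then a barrier of 25.6 kcal/mol in electronic energy above the reactant at its lowest located minimum at ωB97X-D/6-311+G(d,p)//B3LYP-D3(BJ)/def2-SVP in the gas phase.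

Now the two sides of the shift. The geometry's own level returns a reaction energy of 1.3 kcal/mol in electronic energy between the separate, relaxed molecules of the two sides at B3LYP-D3(BJ)/def2-SVP in the gas phase. On the second basis set, the single points return a reaction energy of 1.3 kcal/mol in electronic energy between the separate, relaxed molecules of the two sides at B3LYP-D3(BJ)/6-31G(d)//B3LYP-D3(BJ)/def2-SVP in the gas phase and a reaction energy of 2.4 kcal/mol in electronic energy between the separate, relaxed molecules of the two sides at B3LYP/6-31G(d)//B3LYP-D3(BJ)/def2-SVP in the gas phase. Back on the geometry's own basis set stands a reaction energy of 1.4 kcal/mol in electronic energy between the separate, relaxed molecules of the two sides at PBE0-D3(BJ)/def2-SVP//B3LYP-D3(BJ)/def2-SVP in the gas phase. The third basis set brings a reaction energy of 1.0 kcal/mol in electronic energy between the separate, relaxed molecules of the two sides at M06-2X/6-311+G(d,p)//B3LYP-D3(BJ)/def2-SVP in the gas phase and a reaction energy of 0.8 kcal/mol in electronic energy between the separate, relaxed molecules of the two sides at ωB97X-D/6-311+G(d,p)//B3LYP-D3(BJ)/def2-SVP in the gas phase.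

How far does each barrier lie from the one at the geometry's own level? Taking the levels in the same order, in electronic energy in the gas phase, the change from B3LYP-D3(BJ)/def2-SVP to B3LYP-D3(BJ)/6-31G(d)//B3LYP-D3(BJ)/def2-SVP moves the barrier, counted from the reactant at its lowest located minimum, by 0.9 kcal/mol, which counts as about the same. For the single point that comes next, in electronic energy in the gas phase, the change from B3LYP-D3(BJ)/def2-SVP to B3LYP/6-31G(d)//B3LYP-D3(BJ)/def2-SVP raises the barrier, counted from the reactant at its lowest located minimum, by 2.9 kcal/mol. On the geometry's own basis set, in electronic energy in the gas phase, the change from B3LYP-D3(BJ)/def2-SVP to PBE0-D3(BJ)/def2-SVP//B3LYP-D3(BJ)/def2-SVP lowers the barrier, counted from the reactant at its lowest located minimum, by 1.7 kcal/mol. On the third basis set, in electronic energy in the gas phase, the change from B3LYP-D3(BJ)/def2-SVP to M06-2X/6-311+G(d,p)//B3LYP-D3(BJ)/def2-SVP raises the barrier, counted from the reactant at its lowest located minimum, by 3.7 kcal/mol. For the last of the single points, in electronic energy in the gas phase, the change from B3LYP-D3(BJ)/def2-SVP to ωB97X-D/6-311+G(d,p)//B3LYP-D3(BJ)/def2-SVP raises the barrier, counted from the reactant at its lowest located minimum, by 3.6 kcal/mol.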